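`N[C:5](=O)[CH2:6][C:8](O)=[O:4]`

The bond you have to make is C5-O4, and the bond you have to break is C6-C5, in this reaction: `N[C:5](=O)[CH2:6][C:8](O)=[O:4]>>N[C:5](=O)[O:4][C:8](O)=[CH2:6]`. The steps of its class are taken from two public data sets and computed anew: those in which the same pattern of bonds between the same elements forms, breaks and changes in order.

What is the molecule on the left? It is an amide and a carboxylic acid joined through one methylene group, and you can read it as a chain of three carbons. C5 is the amide carbon: it bears the amino group and a carbonyl oxygen, and it is bonded to C6. C6 is the methylene carbon, with two hydrogens, and it is bonded to C5 and to C8. C8 is the acid carbon: it bears a hydroxyl group and the carbonyl oxygen O4.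

Where does that leave C5 and O4 in the reactant? They are not bonded to each other; the path between them runs through C6 and C8. So the amide carbon has to leave the methylene carbon and take up the oxygen of the acid group at the far end of the chain. What happens to the two bonds in between? C6-C8 rises to a double bond, and C8-O4 drops to a single bond. At the saddle point the reacting atoms C5, C6, C8 and O4 form a ring of four atoms.

And what is new in the product? C5 now bears O4 in place of C6, with its amino group and carbonyl oxygen still on it, and you are looking at a carbamate. C6 is now a methylene end, double-bonded to C8, and C8 bears the hydroxyl group and O4.

On geometries from B3LYP-D3(BJ)/def2-SVP throughout: electronic energies in the gas phase, with barriers from the minimum at the reactant end of the path. -0.7 kcal/mol: by so much this step's barrier moves from M06-2X/def2-TZVP, 73.0 kcal/mol, to ωB97M-V/def2-TZVP, 72.3 kcal/mol. Among the 241 steps of its class computed alike the median move is -0.4 kcal/mol; between -1.3 kcal/mol and +0.7 kcal/mol lie eight of ten: this step lies inside that span. A small median move, -0.4 kcal/mol: what counts on a next step of this class computed alike is the allowance, 1.1 kcal/mol around the barrier at M06-2X/def2-TZVP with the median added: it held in eight of ten or more of these steps. This step's own sum, 72.6 kcal/mol, misses its barrier at ωB97M-V/def2-TZVP by 0.3 kcal/mol: within the allowance; without the median added the miss is 0.7 kcal/mol; this step is itself among the 241 steps counted.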